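Which bonds change when this tetrazole comes apart, and what can its barrier tell me about a further step of its class?

Start with the groups on the ring in the drawing: `C[c:4]1[n:3][n:1][n:2](-c2cccc(-c3ccccc3Cl)c2)[n:5]1>>C[C:4]#[N+:5][N-:2]c1cccc(-c2ccccc2Cl)c1.[N:3]#[N:1]`.

The step drawn here, read from left to right, is a loss of dinitrogen from a 2-substituted tetrazole to a nitrile imine.

The ring has five members, running C4, N3, N1, N2, N5 and back to C4. C4 is its one carbon and carries a methyl group. N2 carries an aryl group: a phenyl ring joined to N2 through one carbon, with a second phenyl ring in the meta position to that carbon. This second ring has a chlorine on the carbon next to its point of attachment. N3, N1 and N5 carry no substituent.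

Two bonds break: C4-N3 and N2-N1. These breaks cut the ring on either side of the pair N1 and N3, and that pair leaves as dinitrogen, with N1-N3 drawn as a triple bond. The nitrile imine, `C[C:4]#[N+:5][N-:2]c1cccc(-c2ccccc2Cl)c1`, is an open chain: the methyl group on C4, then C4-N5 drawn as a triple bond, then N5 with a formal positive charge, then N2 with a formal negative charge and its aryl group.

One level serves throughout, B3LYP-D3(BJ)/def2-SVP, and the energies are electronic; a barrier is counted from the reactant at its lowest located minimum; nothing was optimised in a solvent model: the gas-phase geometries are kept, and the energy in such a model is computed on them as they are.

From the gas phase to a conductor-like polarizable continuum model of toluene this step's barrier goes from 39.0 kcal/mol to 39.6 kcal/mol; the shift with the change of medium is +0.6 kcal/mol.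

Across the 274 steps counted in this class, the same change of medium shifts the barrier by +1.7 kcal/mol in the median, and by +0.6 kcal/mol to +2.0 kcal/mol in eight of ten; this step is one of the counted; it lies at the lower edge of that span.

Turning to a further step of this class, the barrier in the conductor-like model of toluene is estimated as the one in the gas phase plus 1.7 kcal/mol, in most cases within 1.1 kcal/mol, the farthest that the span runs from its median; that margin is on the change of medium alone; the margin of this class is larger than half of its median shift (1.1 kcal/mol against 1.7 kcal/mol): in eight of ten counted steps the barrier shifts the same way, by +0.6 kcal/mol at one end and +2.0 kcal/mol at the other.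

Carried out on this step, the rule gives 39.0 kcal/mol plus 1.7 kcal/mol, that is 40.7 kcal/mol; computed in the conductor-like model of toluene, the barrier is 39.6 kcal/mol, a distance of 1.1 kcal/mol, inside the margin; the barrier in the gas phase, left as it is, lies 0.6 kcal/mol from the value computed in the conductor-like model of toluene: nearer than the rule's estimate.

How often such an estimate holds was counted on some computed cases of the class; for further cases it may hold less often.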